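How far along its path does the saddle point of the step `COC(=O)[C:9]1=[CH:3][C@@H:4]2[C@@H](Cl)[C@H](C)[C@H:6]1[O:1][C:2]2=O>>COC(=O)[C:9]1=[CH:6][C@@H](C)[C@H](Cl)[CH:4]=[CH:3]1.O=[C:2]=[O:1]` lie, and where does that place this step among the steps of its class?

The bonds that have to be broken are C4-C2 and C6-O1, and as drawn the step makes no new bond between atoms that were apart. C2 is bonded to C4, O1 is bonded to C6, and C2 and O1 are bonded to each other, with C2 also carrying a carbonyl oxygen. The reactant is a bicycle with two bridgehead carbons, C4 and C6, linked by three bridges of two atoms each. One bridge is the pair C3 and C9, joined by a double bond. The second is a pair of saturated carbons, one bearing chlorine and the other a methyl group. The third is the pair O1 and C2, a cyclic ester. The products are a six-membered carbon ring with two double bonds and a small molecule that holds C2, O1 and the carbonyl oxygen. The step drawn here, read from left to right, is a retro-Diels-Alder loss of carbon dioxide from the bicyclic adduct of a 2-pyrone and an alkene.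

With C4-C2 and C6-O1 broken, the third bridge leaves as carbon dioxide, and O1-C2 rises to a double bond. The six-membered carbon ring stays whole, and its bonds are redrawn: C4-C3 rises to a double bond, C9-C6 rises to a double bond, and C3-C9 drops to a single bond. C6, C9, C3 and C4 then form a run of four carbons with double and single bonds in turn. Of these four, C9 bears the methyl ester group, and C3, C4 and C6 each carry one hydrogen on both sides of the arrow. C4 stands next to the carbon that bears chlorine, and C6 stands next to the carbon that bears the methyl group. C6 is also bonded to C9, the ester carbon. The chlorine and the methyl group stay on their carbons in the product ring.

Counted from the minimum at the reactant end of the path, the energies are electronic, at B3LYP-D3(BJ)/def2-SVP in the gas phase; how far a bond has come is measured by the share made of its change in Wiberg bond order from end to end of the path. 32.5 kcal/mol up to the saddle point, -8.3 kcal/mol from end to end of the path. The saddle point has C4-C2 at 1.84 Å (bond order 0.53) and C6-O1 at 2.12 Å (bond order 0.30). The 246 steps of its class, computed alike, have a median of 54% for how far the two breaking bonds have come at the saddle point, and eight of ten lie between 53% and 55%; here it is 55% on the mean: this step lies at the upper edge of that span, within a point of its end. These steps split at their median reaction energy, -9.5 kcal/mol: the more downhill half has its saddle points at a median of 54%, the other half at 54%: within a point of each other: in this class the two halves do not part; this step is of the less downhill half. Three classes, computed alike and ordered by their median reaction energies, each with that median and, behind it, the median of how far the bonds have come at its saddle points: a 1,3-dipolar cycloaddition of a nitrile sulfide to an alkyne, 395 steps: -75.2 kcal/mol, 18%; this step's class, 246 steps: -9.5 kcal/mol, 54%; a [2+2] cycloreversion of a cyclobutanone to a ketene and an alkene, 35 steps: +22.7 kcal/mol, 52%. Of every 100 steps of this step's class 0 have the bond in C4-C2's place further along at the saddle point, 100 the one in C6-O1's place, and in 0 the two are level or no call can be made; in this step C6-O1 is the further along. Within one point of the median of this step's class: there lie eight of ten or more of its steps, and so much a next step of the class has to allow for.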